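`CC(C)(C)[C:1]1=[CH:4][CH2:7][O:3][S@:5](=O)[CH2:6]1`

A: Start with the ring of six reacting atoms: C1, C4, C7, O3, S5 and C6. In `CC(C)(C)[C:1]1=[CH:4][CH2:7][O:3][S@:5](=O)[CH2:6]1` these same atoms make up the drawn heterocycle, with a tert-butyl group on C1 and an oxo group on S5.

B: And the products are `C=CC(=C)C(C)(C)C` and `O=S=O`. Which bonds go?

A: Two bonds break, C6-S5 and C7-O3. They are the two links that hold the sulfur and oxygen unit to the carbon chain. Inside the chain, C6-C1 rises to a double bond and C4-C7 rises to a double bond, while C1-C4 drops to a single bond. O3-S5 rises to a double bond as well. The transition state has the endo shape.

B: Then I have three questions. Where on the path does the transition state lie? How long are the two breaking bonds there? And how high is the climb?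

A: Two conventions come in ahead of any number. For energies, the level is B3LYP-D3(BJ)/def2-SVP in the gas phase and the energies are given in electronic energy, unless something else is named; a barrier is counted from the minimum at the reactant end of the path. For the bonds, by bond order is meant the Wiberg bond order in the IAO basis.

B: Fine. Does the path show any pause between the bond changes?

A: The calculation finds that along the path the bonds change in one stage.

B: Then go to the top. Look at the sulfur end and the oxygen end of the ring there.

A: In the computed path, at 49% of the stretch of the path in which the bonds change the electronic energy at B3LYP-D3(BJ)/def2-SVP in the gas phase is 19.9 kcal/mol above the minimum at the reactant end of the path, with C6-S5 at 2.22 Å (bond order 0.44), C7-O3 at 1.99 Å (0.38).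

B: Is that point the saddle itself?

A: Yes, the transition state lies at 49% of the stretch of the path in which the bonds change. In addition, judged by how far the bond changes have come, the transition state is central.

B: When does each of the two breaking bonds reach its midpoint?

A: For the sulfur end, C6-S5 is half changed at 47% of the stretch of the path in which the bonds change. For the oxygen end, C7-O3 is half changed at 43% of that stretch.

B: I will leave those two as they stand. Now the height.

A: The path's own top corresponds to a 19.9 kcal/mol barrier in electronic energy above the minimum at the reactant end of the path at B3LYP-D3(BJ)/def2-SVP in the gas phase. A single-point energy on the same geometries yields a 24.6 kcal/mol barrier in electronic energy above the minimum at the reactant end of the path at ωB97M-V/def2-TZVP//B3LYP-D3(BJ)/def2-SVP in the gas phase.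

B: Now past the top. What I want to see is how much is left between the carbon chain and the departing fragment near the end of the stretch. Where do C6 and C7 stand relative to S5 and O3 there, and what is the energy?

A: Toward the product end, at 96% of the stretch of the path in which the bonds change the electronic energy at B3LYP-D3(BJ)/def2-SVP in the gas phase is 11.5 kcal/mol above the minimum at the reactant end of the path, with C6-S5 at 2.64 Å (bond order 0.13), C7-O3 at 2.61 Å (0.06).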